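The step drawn as `C=C[N:8]=[N+:5]=[N-:1].CN(C)/[CH:4]=[CH:2]/C#N>>C=C[N:8]1[N:5]=[N:1][C@@H:4](N(C)C)[C@@H:2]1C#N` needs two new bonds, N8-C2 and N1-C4. C2-C4 drops to a single bond, and N8-N5 drops to a single bond. Nothing in the drawing breaks outright. The formal charges on N5 and N1 are gone from the product, which carries a ring of five atoms: N8, N5, N1, C4 and C2. The cyano group stands on C2, the dimethylamino group on C4 and the vinyl group on N8.

As drawn, from left to right, this step is a 1,3-dipolar cycloaddition of an azide to an alkene.

How high is the saddle point between these structures? Which kind of energy is being counted, and from which zero? A number needs a convention: unless the sentence names something else, read every energy as electronic energy at ωB97M-V/def2-TZVP on geometries from B3LYP-D3(BJ)/def2-SVP in the gas phase and every barrier as measured from the separated molecules. For this saddle point the calculation gives a 27.5 kcal/mol barrier in electronic energy above the separated molecules at ωB97M-V/def2-TZVP//B3LYP-D3(BJ)/def2-SVP in the gas phase.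

What becomes of that number once the vibrations enter? With zero-point energy the figure is a 28.2 kcal/mol barrier in electronic energy with zero-point energy above the separated molecules at ωB97M-V/def2-TZVP//B3LYP-D3(BJ)/def2-SVP in the gas phase. The next kind of energy, enthalpy, has a 27.6 kcal/mol barrier in enthalpy above the separated molecules at ωB97M-V/def2-TZVP//B3LYP-D3(BJ)/def2-SVP in the gas phase.

The free energy of activation is the difference in Gibbs free energy between the transition state and the chosen starting state, taken at a stated temperature and standard state. In the harmonic treatment the saddle point carries a 41.0 kcal/mol barrier in free energy (harmonic, 1 atm) above the separated molecules at ωB97M-V/def2-TZVP//B3LYP-D3(BJ)/def2-SVP in the gas phase.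

What do the low modes do to this figure? Their treatment after Grimme yields a 41.8 kcal/mol barrier in free energy (low modes after Grimme, 1 atm) above the separated molecules at ωB97M-V/def2-TZVP//B3LYP-D3(BJ)/def2-SVP in the gas phase.

And the standard state? The harmonic treatment now has a 39.1 kcal/mol barrier in free energy (harmonic, 1 M) above the separated molecules at ωB97M-V/def2-TZVP//B3LYP-D3(BJ)/def2-SVP in the gas phase. With the Grimme treatment the entry is a 39.9 kcal/mol barrier in free energy (low modes after Grimme, 1 M) above the separated molecules at ωB97M-V/def2-TZVP//B3LYP-D3(BJ)/def2-SVP in the gas phase.

From where is the barrier counted? How far apart do the two zeros lie? Counted from the complex of the two partners the barrier in electronic energy at B3LYP-D3(BJ)/def2-SVP in the gas phase is 7.2 kcal/mol higher than counted from the separated molecules. One caution: in a basis of this size each partner borrows the other's basis functions once the two are close, which lowers the complex and the transition state by a few kcal/mol against the separated molecules (basis-set superposition).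

Now back to the convention of the opening barrier, with one change: the complex becomes the zero. That count is a 32.8 kcal/mol barrier in electronic energy above the complex of the two partners at ωB97M-V/def2-TZVP//B3LYP-D3(BJ)/def2-SVP in the gas phase. The same zero, in free energy, carries a 34.4 kcal/mol barrier in free energy (low modes after Grimme, 1 atm) above the complex of the two partners at ωB97M-V/def2-TZVP//B3LYP-D3(BJ)/def2-SVP in the gas phase.

Where does the step lead, once the ring has closed? The step has a reaction energy of -4.0 kcal/mol in electronic energy between the minima at the two ends of the path at B3LYP-D3(BJ)/def2-SVP in the gas phase. The step shows a reaction energy of -11.6 kcal/mol in electronic energy between the minima at the two ends of the path at ωB97M-V/def2-TZVP//B3LYP-D3(BJ)/def2-SVP in the gas phase.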